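Put yourself in the seat of somebody who has only the drawing of `C=[C:9]1[CH2:1][N:4]=[CH:8][CH:2]1C` and is told which bonds change. The forecaster thought at once of a ring falling apart into two fragments. Before we follow that thought, read the drawing with me. You have a five-membered ring. C9 carries a methylene group outside the ring, C2 carries a methyl group, and N4 is doubly bonded to C8. Which ring bonds go? C2-C8 breaks and C1-C9 breaks. What is left over? One fragment is `C=[C:9]=[CH:2]C`, in which C9 is doubly bonded on both sides. The other is `[N+:4](=[CH-:8])=[CH2:1]`, the three-atom piece made of C1, N4 and C8, drawn with a positive charge on N4 and a negative charge on C8.

Now the reasoning. The forecaster judged both fragments to be costly species next to the ring. It reasoned that the cumulated double bonds of the hydrocarbon fragment would raise its energy, and that the charge separation of the three-atom fragment would find poor support in the hydrogen-bearing carbons at its ends. The ring itself was thought to be an ordinary one with nothing to release. From this the forecaster concluded that the step would cost energy overall, so the transition state should stand close to the products. Both breaking bonds were expected to be stretched a good way there, with the shapes of the two fragments already developed. The barrier was expected to exceed what such ring-opening steps usually ask.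

What about the two bonds, one against the other? The forecaster argued that the methyl group on C2 would steady whatever character develops at that carbon. It reasoned further that C8 would have to become the carbanion-like end of the three-atom fragment. C2-C8 should therefore be the longer of the two at the saddle point, in the forecaster's view, and C1-C9 should be somewhat shorter.

Turn now to the calculation, and begin with geometry. Where do the two bonds start? The optimised ring has a C2-C8 distance of 1.52 Å at the reactant end of the path and a C1-C9 distance of 1.52 Å. At the saddle point you find a C2-C8 distance of 2.51 Å at the transition state. On this distance, the forecast of 2.35 Å for C2-C8 came out 0.16 Å too short. The other ring bond comes out with a C1-C9 distance of 2.38 Å. The forecast of 2.20 Å for C1-C9 came out 0.18 Å too short. The saddle point itself is marked by a single imaginary frequency of 437i cm-1.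

How far has the bonding changed at that geometry? A word on definitions as you write this down: charges are IAO charges and bond orders are Wiberg bond orders in the IAO basis, at B3LYP-D3(BJ)/def2-SVP. The bond order of C2-C8 at the transition state, 0.22, and that of C1-C9, 0.24, are about the same. Next look at the two bonds that stay. The calculation assigns a bond order of 1.67 for C2-C9 at the transition state and a bond order of 1.46 for C1-N4. Expressed as progress, C2-C8 has covered 78% of the way to its product bond order, and C1-C9 has covered 76% of the way to its product bond order. And on average the two breaking bonds stand at 77% of their change in bond order. As to where the saddle point stands along the way, the blind forecast that the transition state would be late holds: the saddle point is late.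

That leaves the energies. One convention covers them: energies are given in electronic energy at ωB97M-V/def2-TZVP//B3LYP-D3(BJ)/def2-SVP in the gas phase, unless something else is named, and a barrier is counted from the minimum at the reactant end of the path. How do the two ends of the path compare? Computed for the step is a reaction energy of 82.5 kcal/mol in electronic energy between the minima at the two ends of the path at ωB97M-V/def2-TZVP//B3LYP-D3(BJ)/def2-SVP in the gas phase. And how high is the climb to the saddle point? The answer is a barrier of 97.6 kcal/mol in electronic energy above the minimum at the reactant end of the path at ωB97M-V/def2-TZVP//B3LYP-D3(BJ)/def2-SVP in the gas phase. Set against that figure, the blind forecast of 52.0 kcal/mol for the barrier in electronic energy above the minimum at the reactant end of the path at ωB97M-V/def2-TZVP//B3LYP-D3(BJ)/def2-SVP in the gas phase came out 45.6 kcal/mol too low.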